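I start with the ring of five atoms at the saddle point, where the bonds change, and I read it from the step as drawn: `C[S@+:1]([CH2-:2])[CH2:4]/[CH:3]=[CH:5]/C1CCCC1>>C[S:1][CH2:2][C@H:5](C1CCCC1)[CH:3]=[CH2:4]`. I walk round that ring. S1 holds C2 and C4. C4 is joined to C3. C3 is double-bonded to C5. C5 carries the cyclopentyl ring. C2 bears the negative charge, and S1 bears the positive one.

Now the product side. C5-C2 forms. C4-S1 breaks. C3-C4 rises to a double bond. C5-C3 drops to a single bond. S1 is now neutral, with its methyl group and C2 as neighbours. C5 is now a stereocentre, with the cyclopentyl ring, C3 and C2 on it.

As drawn, from left to right, this step is a [2,3]-sigmatropic rearrangement of an allylic sulfonium or ammonium ylide.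

That much I can read off the drawing. The energies I cannot. How high is the saddle point above the reactant? What energy lies between the two sides? How far do those two numbers differ from one level to the next?

I fix the structures now. The saddle point and the minima on both sides were optimised at B3LYP-D3(BJ)/def2-SVP, and each other level here is a single point on them. Unless something else is named, an energy here is an electronic energy at B3LYP-D3(BJ)/def2-SVP in the gas phase, and a barrier is counted from the reactant at its lowest located minimum.

I begin at the geometry's own level. The calculation puts the step at a barrier in electronic energy above the reactant at its lowest located minimum at B3LYP-D3(BJ)/def2-SVP in the gas phase that comes to 1.2 kcal/mol. For the two sides, I write down a reaction energy in electronic energy between the separate, relaxed molecules of the two sides at B3LYP-D3(BJ)/def2-SVP in the gas phase that comes to -52.2 kcal/mol. That pair is my reference.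

I keep the structures and take the next name on my list, B3LYP/6-31G(d). Its single point brings a barrier in electronic energy above the reactant at its lowest located minimum at B3LYP/6-31G(d)//B3LYP-D3(BJ)/def2-SVP in the gas phase that comes to 2.5 kcal/mol. Now the shift. Set against B3LYP-D3(BJ)/def2-SVP, B3LYP/6-31G(d)//B3LYP-D3(BJ)/def2-SVP raises the barrier, counted from the reactant at its lowest located minimum, by 1.3 kcal/mol, both in electronic energy in the gas phase. The two sides come out with a reaction energy in electronic energy between the separate, relaxed molecules of the two sides at B3LYP/6-31G(d)//B3LYP-D3(BJ)/def2-SVP in the gas phase that comes to -53.5 kcal/mol.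

One name remains: ωB97X-D/def2-TZVP. Same structures, one more single point. Here the step shows a barrier in electronic energy above the reactant at its lowest located minimum at ωB97X-D/def2-TZVP//B3LYP-D3(BJ)/def2-SVP in the gas phase that comes to 6.0 kcal/mol. I note the shift for this one too. Set against B3LYP-D3(BJ)/def2-SVP, ωB97X-D/def2-TZVP//B3LYP-D3(BJ)/def2-SVP raises the barrier, counted from the reactant at its lowest located minimum, by 4.8 kcal/mol, both in electronic energy in the gas phase. I close with the two sides, which stand at a reaction energy in electronic energy between the separate, relaxed molecules of the two sides at ωB97X-D/def2-TZVP//B3LYP-D3(BJ)/def2-SVP in the gas phase that comes to -50.4 kcal/mol.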